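The forecaster's first thought, on seeing the two molecules side by side, was that a three-atom unit would add across a double bond and close a ring in one go. Let us put the structures up before we follow that thought any further. The reaction is `CC[CH:3]=[N+:4]=[N-:6].C[C:9]([N+](=O)[O-])=[CH2:1]>>CC[C@@H:3]1[N:4]=[N:6][C@:9](C)([N+](=O)[O-])[CH2:1]1`. For the names we will use, partner A is `CC[CH:3]=[N+:4]=[N-:6]`, which bears C3, N4 and N6, and partner B is `[CH2:1]=[C:9](C)[N+](=O)[O-]`, which bears C1 and C9. On the drawing, C3 carries the ethyl group and a hydrogen, N4 sits in the middle with the formal positive charge, and N6 is the terminal nitrogen with the formal negative charge. On the other molecule, C1 is the methylene end, and C9 carries both the methyl group and the nitro group. C3-C1 forms and N6-C9 forms, so a five-membered ring closes.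

Now the reasoning from the structures alone. The forecaster reasoned that C3 is the nucleophilic end of its molecule and that C1 is the electrophilic end of the alkene. It reasoned that the nitro group pulls electron density away from C1. The contact between C3 and C1 should therefore steer the approach, and that new bond was expected to be the tighter of the two at the saddle point. The forecaster thought that the terminal nitrogen is the less reactive end, and that its bond to the carbon with the nitro and methyl groups would still be the longer one there. On the barrier, the forecaster argued that the nitro group brings the alkene's acceptor orbital closer to the donor orbital of the other molecule, and that the ethyl group on C3 would add to the nucleophilic character. It reasoned that two pi bonds are traded for two sigma bonds, so that much heat should be released. A low barrier was expected. The forecaster inferred that a reaction releasing so much heat should have an early transition state.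

We turn to the optimised saddle point, where the reacting atoms form a ring of five atoms, and we begin with the carbon-carbon contact. The geometry has C3-C1 measuring 2.16 Å at the transition state. On that distance, the forecast of 2.15 Å for C3-C1 is 0.01 Å shorter than the calculated value and counts as a hit. The other closing contact comes next, and the same structure has N6-C9 measuring 2.47 Å. The forecast of 2.55 Å for N6-C9 is 0.08 Å longer than the calculated value and counts as a hit.

Distances are one view of the saddle point, and bond orders are another. A word on definitions: charges are IAO charges and bond orders are Wiberg bond orders in the IAO basis, at B3LYP-D3(BJ)/def2-SVP. For the carbon-carbon bond we find that C3-C1 stands at 38% of its change in bond order at the transition state, and for the nitrogen-carbon bond that N6-C9 stands at 18% of its change in bond order. Across the pair, the two forming bonds have made 28% of their change in bond order on average. As to where on the path this point lies, the blind forecast that the transition state would be early holds: the transition state is early.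

What is left on the board is the energy. The convention: unless something else is named, an energy here is an enthalpy at ωB97M-V/def2-TZVP on geometries from B3LYP-D3(BJ)/def2-SVP in the gas phase, and a barrier is counted from the separated molecules. The heat of the ring closure appears as a reaction energy in enthalpy between the separate, relaxed molecules of the two sides at ωB97M-V/def2-TZVP//B3LYP-D3(BJ)/def2-SVP in the gas phase that comes to -38.3 kcal/mol. For the climb itself the calculation gives a barrier of 6.5 kcal/mol in enthalpy above the separated molecules at ωB97M-V/def2-TZVP//B3LYP-D3(BJ)/def2-SVP in the gas phase. Set against this number, the blind forecast of 9.0 kcal/mol for the barrier in enthalpy above the separated molecules at ωB97M-V/def2-TZVP//B3LYP-D3(BJ)/def2-SVP in the gas phase lies 2.5 kcal/mol over the calculated value.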